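`COC(=O)[C:3](C#N)=[N+:9]=[N-:1].C[C:8]#[C:5]CO`

The diazo carbon C3 carries a methyl ester group and a cyano group, and a double bond joins it to N9, the central nitrogen with the formal plus charge; N1, at the end of the diazo unit, carries the formal minus charge: `COC(=O)[C:3](C#N)=[N+:9]=[N-:1]`. The other molecule is an internal alkyne with different groups at its two ends: C8 bears a methyl group and C5 bears a hydroxymethyl group, and neither alkyne carbon carries a hydrogen: `C[C:8]#[C:5]CO`. The step as drawn: `COC(=O)[C:3](C#N)=[N+:9]=[N-:1].C[C:8]#[C:5]CO>>COC(=O)[C@:3]1(C#N)[N:9]=[N:1][C:5](CO)=[C:8]1C`. The step drawn here, read from left to right, is a 1,3-dipolar cycloaddition of a diazo compound to an alkyne.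

The labels show how the ends pair up. C3 meets C8, the alkyne carbon with the methyl group, and N1 meets C5, the alkyne carbon with the hydroxymethyl group. So two bonds form, C3-C8 and N1-C5, and nothing breaks outright. C3-N9 drops to a single bond. C8-C5, a triple bond in the alkyne, is drawn as a double bond in the product. The ester, cyano, methyl and hydroxymethyl groups take no part in the bond changes, and the hydroxyl oxygen stays as drawn. What is new in the product is a five-membered ring of C3, N9, N1, C5 and C8, holding a nitrogen-nitrogen double bond and a carbon-carbon double bond, with every atom free of formal charge. C3 now bears four single-bonded neighbours, the ester group, the cyano group, N9 and C8, and it is drawn as a stereocentre.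

Electronic energies in the gas phase, barriers from the separated molecules; both levels on geometries from B3LYP-D3(BJ)/def2-SVP. 23.9 kcal/mol at B3LYP/def2-SVP, 14.7 kcal/mol at B3LYP-D3(BJ)/def2-SVP: this step's barrier moves by -9.2 kcal/mol between the two. Among the 226 steps of its class computed alike the median move is -7.9 kcal/mol; between -9.7 kcal/mol and -6.2 kcal/mol lie eight of ten: this step lies inside that span. A next step of this class computed alike: its barrier at B3LYP/def2-SVP plus the class's median, give or take 1.8 kcal/mol, is what to expect at B3LYP-D3(BJ)/def2-SVP: it held in eight of ten or more of these steps. For this step too the sum came within the allowance: 16.0 kcal/mol, 1.3 kcal/mol from its barrier at B3LYP-D3(BJ)/def2-SVP.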